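In `C/[C:6](=[CH:10]/[CH-:7][N+:9](C(F)F)=[CH2:8])[CH3:5]>>C[C:6](/[CH:10]=[CH:7]\[N:9](C(F)F)[CH3:8])=[CH2:5]`, one bond has to be made, H5-C8, and one has to be broken, H5-C5. The step drawn here, read from left to right, is a [1,6] shift of hydrogen from a methyl group, cis to the dipole on the far carbon of the vinyl group, to the methylene end of a vinyl azomethine ylide, giving an N-methyl-1-aminodiene. H5 starts on C5, the methyl carbon attached to C6, and ends on C8, the carbon attached to N9. The chain C5, C6, C10, C7, N9, C8 links these two carbons through six atoms in all. The reactant `[CH2:8]=[N+:9]([CH-:7][CH:10]=[C:6](C)[CH3:5])C(F)F` carries a formal positive charge on N9 and a formal negative charge on C7, whereas the product `[CH2:5]=[C:6](C)/[CH:10]=[CH:7]\[N:9]([CH3:8])C(F)F` carries no formal charge. The chain is redrawn in the same step: C5-C6 rises to a double bond, C10-C7 rises to a double bond, C6-C10 drops to a single bond, and N9-C8 drops to a single bond. The difluoromethyl group on N9 and the remaining methyl group on C6 stand in both drawings.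

How high is the saddle point that separates these two structures? One saddle point can carry several barrier numbers, all of them correct, so what does each number depend on here? How far do the level of theory and the surrounding medium move it, and where does the step end?

The height needs a convention. What follows is electronic energy at ωB97M-V/def2-TZVP on geometries from B3LYP-D3(BJ)/def2-SVP in the gas phase, with each barrier counted from the reactant at its lowest located minimum, wherever nothing else is named. The calculation gives the step a 6.0 kcal/mol barrier above the reactant at its lowest located minimum, in electronic energy at ωB97M-V/def2-TZVP//B3LYP-D3(BJ)/def2-SVP in the gas phase.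

That number belongs to one level. The geometries can stay fixed while the energy is evaluated anew. The barrier in electronic energy above the reactant at its lowest located minimum in the gas phase, always with the saddle point and the minima on both sides as optimised at B3LYP-D3(BJ)/def2-SVP, comes to 4.0 kcal/mol at B3LYP-D3(BJ)/def2-SVP, 2.6 kcal/mol at PBE0-D3(BJ)/def2-SVP, 5.8 kcal/mol at ωB97X-D/def2-TZVP and 6.0 kcal/mol at ωB97M-V/def2-TZVP. How far do two of these values lie from the level that supplied the geometries? With B3LYP-D3(BJ)/def2-SVP as the reference, PBE0-D3(BJ)/def2-SVP//B3LYP-D3(BJ)/def2-SVP gives a barrier, counted from the reactant at its lowest located minimum, that is 1.4 kcal/mol lower, in electronic energy in the gas phase. A second functional and basis set provide the next comparison. With B3LYP-D3(BJ)/def2-SVP as the reference, ωB97X-D/def2-TZVP//B3LYP-D3(BJ)/def2-SVP gives a barrier, counted from the reactant at its lowest located minimum, that is 1.8 kcal/mol higher, in electronic energy in the gas phase.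

The medium comes last. With formal charges drawn on the reactant, does a continuum around the molecule shift the barrier? Two continuum models are applied to a first solvent. At B3LYP-D3(BJ)/def2-SVP, in electronic energy, a conductor-like polarizable continuum model of acetonitrile in place of the gas phase moves the barrier, counted from the reactant at its lowest located minimum, by 0.7 kcal/mol: the two values count as about the same, and at B3LYP-D3(BJ)/def2-SVP, in electronic energy, the SMD (solvation model based on density) continuum model of acetonitrile in place of the gas phase moves the barrier, counted from the reactant at its lowest located minimum, by 0.5 kcal/mol: the two values count as about the same. The same two models are then applied to a second solvent. At B3LYP-D3(BJ)/def2-SVP, in electronic energy, a conductor-like polarizable continuum model of toluene in place of the gas phase moves the barrier, counted from the reactant at its lowest located minimum, by 0.4 kcal/mol: the two values count as about the same, and at B3LYP-D3(BJ)/def2-SVP, in electronic energy, the SMD (solvation model based on density) continuum model of toluene in place of the gas phase moves the barrier, counted from the reactant at its lowest located minimum, by 0.1 kcal/mol: the two values count as about the same.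

What remains is where the step leads. The path shows a reaction energy that comes to -30.0 kcal/mol between the minima at the two ends of the path, in electronic energy at B3LYP-D3(BJ)/def2-SVP in the gas phase. The step has a reaction energy that comes to -36.0 kcal/mol between the minima at the two ends of the path, in electronic energy at ωB97M-V/def2-TZVP//B3LYP-D3(BJ)/def2-SVP in the gas phase.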